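Which bonds change when nitrous oxide meets this alkyne, and how high is the barrier of that step?

Start with the drawing, `[N-:4]=[N+:2]=[O:1].C[C:7]#[C:9]c1ccccc1Cl>>C[c:7]1[n:4][n:2][o:1][c:9]1-c1ccccc1Cl`, and with the groups on the reacting atoms. The alkyne carbon C7 carries a methyl group, and its partner C9 carries a phenyl ring with a chlorine on the ring carbon next to the point of attachment.

The step drawn here, read from left to right, is a 1,3-dipolar cycloaddition of nitrous oxide to an alkyne.

Take the two molecules in turn. Nitrous oxide is a chain of three atoms: N2 stands in the middle with a formal positive charge, N4 stands at one end with a formal negative charge, and O1 stands uncharged at the other end. Both of its bonds, N2-N4 and O1-N2, are drawn double. The alkyne is an internal one: its triple bond C7-C9 has a carbon substituent on each end and no hydrogen.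

Two bonds form between the molecules: O1-C9 joins the oxygen end of the chain to the aryl-bearing carbon, and N4-C7 joins the nitrogen end to the methyl-bearing carbon. O1-N2 drops to a single bond. What is new in the product is a ring closed through O1-C9 and N4-C7, in which C7 bears the methyl group and N4, C9 bears the aryl group and O1, and C9-C7 is a ring bond, no longer triple.

One level throughout, B3LYP-D3(BJ)/def2-SVP, geometries and harmonic frequencies included; 298.15 K, ideal gases at 1 atm each; in this class two molecules meet at the saddle point; each barrier is taken from the separated molecules. To the electronic barrier are added the changes in zero-point energy and thermal enthalpy and the entropy term, which is minus the temperature times the change in entropy. +11.8 kcal/mol: that is the correction of this step, whose barrier is 24.5 kcal/mol in electronic energy and 36.3 kcal/mol in free energy. Two molecules become one unit at the saddle point, so free motion turns into vibration: the entropy term alone comes to +11.9 kcal/mol. Counted over 119 of the class's steps, the correction has a median of +11.0 kcal/mol; the middle four fifths reach from +10.5 kcal/mol to +12.3 kcal/mol; the step told here lies inside that range. An estimate for a further step of the class: its electronic barrier and 11.0 kcal/mol on top, give or take 1.3 kcal/mol; at least four counted steps in five bear that out. For this step the sum is 35.5 kcal/mol, the computed barrier 36.3 kcal/mol: a gap of 0.8 kcal/mol, inside the margin.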